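Let us put both reactions on the board. We have two dienes, `[CH2:3]=[CH:2]/[CH:6]=[CH:9]/C` and `[CH2:3]=[CH:2]/[CH:6]=[CH:9]/OC`, and one partner, `[CH2:5]=[C:8](Br)C=O`. In that partner C8 carries a bromine and an aldehyde group, and C5 is a bare methylene end. In each diene C3 is a methylene end, and the other terminus, C9, carries the group we vary: a methyl group in one member, a methoxy group in the other. Two bonds must form, C3-C5 and C9-C8, and a six-membered ring closes. The change sits directly on an atom that gains a bond, and nothing else differs between the two reactions.

What would we look for from the structures alone? The forecaster reasoned that the oxygen of the methoxy group would feed a lone pair into the diene and lift its highest occupied orbital. It thought a methyl group would donate only weakly. That should narrow the frontier gap to the empty orbital of the partner. The forecaster judged that this electronic gain would outweigh any small penalty on the methoxy side. The forecaster expected the methoxy member to have the lower barrier, and it guessed a definite size for the difference.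

What follows is electronic energy at ωB97M-V/def2-TZVP on geometries from B3LYP-D3(BJ)/def2-SVP in the gas phase wherever nothing else is named, with each barrier counted from the separated molecules. Now the order of the two barriers. The blind forecast that the methoxy member would have the lower barrier holds: the barrier in electronic energy above the separated molecules at ωB97M-V/def2-TZVP//B3LYP-D3(BJ)/def2-SVP in the gas phase for the methyl member, 13.8 kcal/mol, is higher than that for the methoxy member, 12.5 kcal/mol. The blind forecast of 3.0 kcal/mol for the gap by which the methoxy member would lie below the other, both barriers taken in electronic energy above the separated molecules at ωB97M-V/def2-TZVP//B3LYP-D3(BJ)/def2-SVP in the gas phase, came out 1.7 kcal/mol too large, which counts as a hit. With methoxy in place of methyl on C9, the barrier in electronic energy above the separated molecules at ωB97M-V/def2-TZVP//B3LYP-D3(BJ)/def2-SVP in the gas phase of the methoxy member lies 1.3 kcal/mol below that of the methyl member.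

We turn to the two transition states. By bond order is meant the Wiberg bond order in the IAO basis, by charge the IAO charge, at B3LYP-D3(BJ)/def2-SVP. The group stands on C9. The bond to ask about is C9-C8, and we read it against C3-C5 in each member. At the transition state of the methyl member, C3-C5 is further along than C9-C8. At the transition state of the methoxy member, C3-C5 is further along than C9-C8. How evenly do the two bonds change? The synchronicity at the transition state of the methoxy member, 0.40, is smaller than that at the transition state of the methyl member, 0.48. And where on the path do we stand? The transition state is early in both members. Now the overall progress and the two methylene ends. The two members are about the same in the mean share of their change in bond order that the two forming bonds have made, the charge on C3 and the charge on C5, all at the transition state.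

That leaves the two carbons of the second new bond. We begin with the carbon that bears the varied group: the charge on C9 at the transition state of the methyl member, -0.08 e, is more negative than that at the transition state of the methoxy member, 0.11 e. Its bonding partner is the carbon with the bromine and the aldehyde group: the charge on C8 at the transition state of the methyl member, -0.14 e, is more positive than that at the transition state of the methoxy member, -0.17 e.

Where does each step end? The reaction energy in electronic energy between the separate, relaxed molecules of the two sides at ωB97M-V/def2-TZVP//B3LYP-D3(BJ)/def2-SVP in the gas phase for the methyl member, -46.8 kcal/mol, is lower than that for the methoxy member, -43.9 kcal/mol. A last look at the barriers. The barrier in electronic energy above the separated molecules at B3LYP-D3(BJ)/def2-SVP in the gas phase for the methoxy member, 4.1 kcal/mol, is lower than that for the methyl member, 5.9 kcal/mol.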